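The forecaster pictured one cyclic transition state, in which two hydrogens would leave the ring together and join each other as they left. The reactant is `[CH:7]1=[C:2](c2ccccc2)[CH2:8]C[CH2:9]1`, a five-membered ring with a phenyl group on C2 and a ring double bond from C2 to C7. C8 is the ring carbon bonded to C2, and C9 is the ring carbon bonded to C7. Each of them gives up one hydrogen, H8 from C8 and H9 from C9, while the ring methylene between them keeps both of its hydrogens. The products are `[CH:9]1=[CH:7][C:2](c2ccccc2)=[CH:8]C1` and `[H][H]`. The ring survives with two double bonds, and the phenyl group stays on C2. In the same step the bonds H8-C8 and C9-H9 break and H8-H9 forms. C2-C7 drops to a single bond, and C8-C2 and C7-C9 each rise to a double bond.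

The forecaster judged the process thermally allowed, as a six-electron group transfer. It reasoned that the price of the step would lie in two strong carbon-hydrogen bonds, which would have to be largely broken to gain one bond between the hydrogens and one further carbon-carbon pi bond. The phenyl group should conjugate with the new C8-C2 double bond, and the forecaster expected that conjugation to take something off the barrier. The forecaster judged that the intrinsic cost of moving the hydrogens would still outweigh that help. The forecaster inferred a figure for the barrier from that balance.

The shape of the saddle point was argued from the energy of the whole step. The forecaster assumed that the step would be endothermic, and it concluded that the transition state should resemble the products. The bond between the hydrogens would then be close to complete at that point. The breaking H8-C8 bond should be stretched well past its normal length. The forecaster concluded that the transition state would be late.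

The energies need a convention. The level is ωB97M-V/def2-TZVP//B3LYP-D3(BJ)/def2-SVP in the gas phase and the energies are given in electronic energy, unless something else is named; a barrier is counted from the reactant at its lowest located minimum. For the overall step the calculation gives a 33.0 kcal/mol reaction energy in electronic energy between the separate, relaxed molecules of the two sides at ωB97M-V/def2-TZVP//B3LYP-D3(BJ)/def2-SVP in the gas phase. The climb to the transition state comes out, in the same calculation, as a barrier of 64.4 kcal/mol in electronic energy above the reactant at its lowest located minimum at ωB97M-V/def2-TZVP//B3LYP-D3(BJ)/def2-SVP in the gas phase. The blind forecast of 58.0 kcal/mol for the barrier in electronic energy above the reactant at its lowest located minimum at ωB97M-V/def2-TZVP//B3LYP-D3(BJ)/def2-SVP in the gas phase was 6.4 kcal/mol too low.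

The geometry comes next, starting with the new bond between the hydrogens. The path ends with H8-H9 at 0.76 Å at the product end of the path, and the optimised structure has H8-H9 at 0.99 Å at the transition state. The forecast of 0.97 Å for H8-H9 was 0.02 Å too short, which counts as a hit.

On the side of the carbon that carries the phenyl-bearing neighbour, the computed path has H8-C8 at 1.11 Å at the reactant end of the path and H8-C8 at 1.56 Å at the transition state. The forecast of 1.48 Å for H8-C8 was 0.08 Å too short, which counts as a hit. The second bond to hydrogen appears as C9-H9 at 1.11 Å at the reactant end of the path and C9-H9 at 1.59 Å at the transition state. H8-C8 at the transition state, 1.56 Å, and C9-H9, 1.59 Å, are about the same.

Lengths alone leave open how much of each bond remains. Bond orders are Wiberg bond orders in the IAO basis and charges are IAO charges, at B3LYP-D3(BJ)/def2-SVP. The three bonds to hydrogen carry an H8-C8 bond order of 0.40 at the transition state, a C9-H9 bond order of 0.39 and an H8-H9 bond order of 0.49. Within the ring the optimised structure has a C8-C2 bond order of 1.34, a C7-C9 bond order of 1.41 and a C2-C7 bond order of 1.43.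

The atoms of the breaking bonds can be followed by their charges. The computed path has H8 with a charge of 0.12 e at the reactant end of the path and H8 with a charge of 0.01 e at the transition state, and for its carbon C8 with a charge of -0.24 e at the reactant end of the path and C8 with a charge of -0.16 e at the transition state. On the other side stand H9 with a charge of 0.12 e at the reactant end of the path and H9 with a charge of 0.01 e at the transition state, and for its carbon C9 with a charge of -0.24 e at the reactant end of the path and C9 with a charge of -0.15 e at the transition state.

What of the course of the change? Along the path the bonds change in one stage, and along the path C9-H9 and H8-C8 change together. How far have the three bonds come at the saddle point? H8-C8 has made 57% of its change in bond order at the transition state, and C9-H9 has made 59% of its change in bond order. C9-H9 and H8-C8 are about equally far along at the transition state. H8-H9 has made 49% of its change in bond order at the transition state. On average the three forming and breaking bonds stand at 55% of their change in bond order. The blind forecast that the transition state would be late does not hold: this is a central transition state.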